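The forecaster could see the drawn structures, the bonds that change, the level, the medium and what was asked. It could see no number of the calculation: no energy, no length, no charge. The drawn step is `C=CC[N:1]=[N+:8]=[N-:4].N#C[C:5](C#N)=[CH2:6]>>C=CC[N:1]1[N:8]=[N:4][CH2:6][C:5]1(C#N)C#N`. As drawn, from left to right, this step is a 1,3-dipolar cycloaddition of an azide to an alkene. Partner A is `C=CC[N:1]=[N+:8]=[N-:4]`, which bears N1, N4 and N8, and partner B is `[CH2:6]=[C:5](C#N)C#N`, which bears C5 and C6.

What can anyone read off this drawing? N1 carries the allyl chain and N4 is the terminal nitrogen of the azide. C5 carries both cyano groups and C6 is the methylene end. Two new bonds must form, N1-C5 and N4-C6, and a five-membered ring closes with N8 between N1 and N4.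

What should happen when these two molecules meet? The forecaster reasoned that the two cyano groups would make the alkene a good acceptor and the azide the donor. It mistook N4 for the most nucleophilic atom of the dipole, which in an azide is the substituted nitrogen, here N1. The forecaster expected C6 to be the electrophilic terminus. The forecaster expected N4-C6 to be the shorter forming bond at the transition state and N1-C5 the longer. The forecaster guessed a length for each. The forecaster thought the cyano groups would stabilize negative charge on C5 and lower the barrier. The forecaster guessed a figure for that barrier above the complex. The forecaster concluded that the transition state should be early, with the bonds still long and the ring still open.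

What has to be known now is the geometry of the saddle point. The optimised structure has N1-C5 at 2.22 Å at the transition state. The forecast of 2.40 Å for N1-C5 was 0.18 Å too long. At the azide's other end the structure has N4-C6 at 1.91 Å. The forecast of 2.05 Å for N4-C6 was 0.14 Å too long, which counts as a hit. How long do these bonds become once the ring has closed? The calculation has N1-C5 at 1.47 Å at the product end of the path and N4-C6 at 1.47 Å.

Distance is an indirect measure of bonding. The charges are IAO charges and the bond orders are of Wiberg's kind, in the IAO basis, at B3LYP-D3(BJ)/def2-SVP. How much bond is there at these distances? The saddle point carries an N1-C5 bond order of 0.27 at the transition state and an N4-C6 bond order of 0.50. Set against the whole change, N1-C5 stands at 28% of its change in bond order, and N4-C6 stands at 50% of its change in bond order. The two forming bonds have made 39% of their change in bond order on average. Concerning the position of the saddle point on the path, the blind forecast that the transition state would be early holds: the transition state is early.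

And the bonds inside the azide and the alkene? The same structure has an N1-N8 bond order of 1.50 at the transition state, an N8-N4 bond order of 2.00 and a C5-C6 bond order of 1.36. Which way has charge gone between the two molecules? Partner A has given up 0.10 e of charge at the transition state, and partner B has taken up 0.10 e of charge at the transition state. How many stages does the path have? The path has a single stage.

Now the cost of reaching this structure, which has to be counted from somewhere. What follows is electronic energy at ωB97M-V/def2-TZVP on geometries from B3LYP-D3(BJ)/def2-SVP in the gas phase, with each barrier counted from the complex of the two partners, wherever nothing else is named. Computed from the separated molecules, the step shows an 11.5 kcal/mol barrier above the separated molecules, in electronic energy at B3LYP-D3(BJ)/def2-SVP in the gas phase. What is that figure made of? The 23.3 kcal/mol of electronic energy to distort partner A, the 10.2 kcal/mol of electronic energy to distort partner B and the electronic interaction energy of -22.0 kcal/mol between them add up to the barrier of 11.5 kcal/mol in electronic energy above the separated molecules at B3LYP-D3(BJ)/def2-SVP in the gas phase. The electronic distortion energy of partner B at B3LYP-D3(BJ)/def2-SVP in the gas phase, 10.2 kcal/mol, is smaller than that of partner A, 23.3 kcal/mol.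

How far apart do the two ends of the path lie? The ring closure comes with a reaction energy that comes to -18.4 kcal/mol between the minima at the two ends of the path, in electronic energy at ωB97M-V/def2-TZVP//B3LYP-D3(BJ)/def2-SVP in the gas phase. What remains is the climb from the complex of the two partners. The calculation puts this step at a 22.8 kcal/mol barrier above the complex of the two partners, in electronic energy at ωB97M-V/def2-TZVP//B3LYP-D3(BJ)/def2-SVP in the gas phase. The blind forecast of 16.0 kcal/mol for the barrier in electronic energy above the complex of the two partners at ωB97M-V/def2-TZVP//B3LYP-D3(BJ)/def2-SVP in the gas phase was 6.8 kcal/mol too low.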